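The groups on the reacting atoms can be read straight from the drawing. The azimine `CC/[N:8]=[N+:4](\C)[N-:5]C(C)=O` has an ethyl group on N8, a methyl group on the middle nitrogen N4 and an acetyl group on N5. N8 is double-bonded to N4, which bears a formal positive charge, and N5 bears a formal negative charge. The other reactant, `C[CH:9]=[CH2:7]`, is propene: C9 carries a methyl group and one hydrogen, and C7 is a methylene end, double-bonded to C9.

What is the step as a whole? It is drawn as `CC/[N:8]=[N+:4](\C)[N-:5]C(C)=O.C[CH:9]=[CH2:7]>>CC[N:8]1[N:4](C)[N:5](C(C)=O)[CH2:7][C@H:9]1C`. The step drawn here, read from left to right, is a 1,3-dipolar cycloaddition of an azimine to an alkene.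

Which bonds are new on the product side? N8-C9 forms and N5-C7 forms. Each end of the nitrogen chain takes one alkene carbon: N8 the carbon with the methyl group, N5 the methylene end.

Which bonds are gone? No bond is cut outright: N8-N4 drops to a single bond, and C9-C7 drops to a single bond.

What does the product look like? `CC[N:8]1[N:4](C)[N:5](C(C)=O)[CH2:7][C@H:9]1C` is a ring of five atoms, in which the formal charges of the azimine are gone. Each of the three nitrogens now has three single bonds. C9 is drawn as a stereocentre with one configuration.

Both levels are run on one set of geometries, from B3LYP-D3(BJ)/def2-SVP; reaction energies are differences between the separate, relaxed molecules of the two sides; the energies are electronic, in the gas phase.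

The reaction energy of this step is -49.0 kcal/mol at B3LYP-D3(BJ)/def2-SVP, -39.3 kcal/mol at B3LYP-D3(BJ)/def2-TZVP: the reaction energy shifts by +9.7 kcal/mol.

For this class (232 counted steps), the median shift is +10.0 kcal/mol and eight of ten fall between +8.5 kcal/mol and +11.5 kcal/mol; this step, one of those counted, lies inside that span.

As to a further step of the class, the reaction energy at B3LYP-D3(BJ)/def2-TZVP is estimated as the one at B3LYP-D3(BJ)/def2-SVP plus 10.0 kcal/mol, give or take 1.5 kcal/mol, that span's farthest reach from its median; it is the shift's spread that the margin measures: how near either level comes to the true value is another matter.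

On this step: -49.0 kcal/mol plus 10.0 kcal/mol gives -39.0 kcal/mol; the value computed at B3LYP-D3(BJ)/def2-TZVP is -39.3 kcal/mol; the difference, 0.3 kcal/mol, is inside the margin.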